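`C[C:2](=[S:5])[O:1][c:7]1ccccc1C1CC1>>C[C:2]([S:5][c:7]1ccccc1C1CC1)=[O:1]`

`C[C:2](=[S:5])[O:1][c:7]1ccccc1Oc1ccccc1>>C[C:2]([S:5][c:7]1ccccc1Oc1ccccc1)=[O:1]`

Taken from left to right as drawn, each of the two reactions is a 1,3 shift of an aryl group from oxygen to sulfur in O-aryl thiono compounds.

One group is all that separates the two reactions: the cyclopropyl member carries a cyclopropyl group where the phenoxy member carries a phenoxy group. On the left-hand side of each stands a thiono compound: C2 bears a methyl group, a double bond to S5 and a single bond to O1, and O1 is bonded to C7 of a benzene ring. On the right-hand side stands an isomer of that molecule, a thioester with the benzene ring on sulfur. Reading the two sides against each other gives the same bond changes in both members. The right-hand side has a new bond, C7-S5, between the ring carbon and sulfur. C7-O1 is gone from it. Between C2 and its two heteroatoms, O1-C2 rises to a double bond and C2-S5 drops to a single bond. The varied group stands on none of the atoms whose bonds change. On each side it is attached to the ring carbon next to C7. In the cyclopropyl member, a carbon of a three-membered ring is bonded directly to that ring carbon. In the phenoxy member, an ether oxygen is bonded to it, and that oxygen carries a second benzene ring.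

Reaction energies are ranked with their signs, the more negative being the lower, and not ranked at 1.0 kcal/mol or less apart; the structures of reactants and products were optimised once, at B3LYP-D3(BJ)/def2-SVP, and both levels use them; both reaction energies are defined alike: the difference between the reactant and the product, each at its lowest located minimum, with the left-hand side subtracted; gas phase and electronic energy are common to the four reaction energies.

At M06-2X/def2-TZVP the cyclopropyl member shows a reaction energy of -10.2 kcal/mol, the phenoxy member one of -11.6 kcal/mol: the phenoxy member is lower in reaction energy by 1.4 kcal/mol.

For the reaction energy at ωB97M-V/def2-TZVP the calculation returns -11.5 kcal/mol for the cyclopropyl member and -13.3 kcal/mol for the phenoxy member; the two differ by 1.8 kcal/mol, with the phenoxy member the lower.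

The phenoxy member's reaction energy less the cyclopropyl member's equals the energy of an exchange on paper, in which the phenoxy member's reaction runs forwards and the cyclopropyl member's backwards.

The step from M06-2X/def2-TZVP to ωB97M-V/def2-TZVP changes the reaction energy of the cyclopropyl member by -1.3 kcal/mol and that of the phenoxy member by -1.7 kcal/mol; the difference between the two changes by 0.4 kcal/mol, from -1.4 kcal/mol to -1.8 kcal/mol.

The count for this class covers 160 pairs built from 145 reactions: 0.1 kcal/mol is the median size of a difference's change, 1.3 kcal/mol that of a reaction energy's shift; in eight pairs out of ten the change is 0.2 kcal/mol or less; 52 pairs can be ranked at M06-2X/def2-TZVP, and at ωB97M-V/def2-TZVP the ranking is unchanged in 50, reversed in none and lost, as too close, in 2; the pairs counted for the class include this pair.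

If a pair is a new one of this class, estimate the difference at ωB97M-V/def2-TZVP by the one at M06-2X/def2-TZVP; eight times out of ten the two lie within 0.2 kcal/mol; of the 52 ranked pairs the ranking survives in 50; one reaction energy alone shifts by 1.3 kcal/mol in the median, at least double the 0.1 kcal/mol of a difference; whether either level is right in itself, these counts do not say.

This pair: a change of 0.4 kcal/mol in the difference, outside the 0.2 kcal/mol that covers eight pairs in ten; at M06-2X/def2-TZVP as at ωB97M-V/def2-TZVP, the lower reaction energy belongs to the phenoxy member.

How often such an estimate holds was counted on some computed cases of the class; for further cases it may hold less often.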